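`O=[C:4]=[CH:2]F.CC(C(C)C)=[C:9]=[O:8]`

I can see that C2-C9 and C4-O8 have to be made in `O=[C:4]=[CH:2]F.CC(C(C)C)=[C:9]=[O:8]>>C/C(C(C)C)=[C:9]1\[C@H:2](F)[C:4](=O)[O:8]1`, but which bonds are given up for them, and what does each molecule bring to the step?

The step drawn here, read from left to right, is a [2+2] cycloaddition of two ketenes to a 4-alkylidene beta-lactone (the diketene type).

Take the left side. One molecule is fluoroketene, `O=[C:4]=[CH:2]F`: C2 carries one hydrogen and one fluorine and is double-bonded to C4, and C4 is double-bonded in turn to its own oxygen. The other ketene, `CC(=[C:9]=[O:8])C(C)C`, has C9 between two double bonds, one to O8 and one to a carbon bearing a methyl group and an isopropyl group.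

The right side is one molecule, `C/C(=[C:9]1/[O:8][C:4](=O)[C@H:2]1F)C(C)C`, and its ring has four atoms: C2, C4, O8 and C9. The new C2-C9 bond joins the fluorine-bearing carbon to the central carbon of the other ketene, and the new C4-O8 bond closes the ring through the oxygen of that same ketene. The bonds given up are double ones: C2-C4 drops to a single bond, and C9-O8 drops to a single bond. C2 now has four single bonds, to hydrogen, fluorine, C4 and C9, and is drawn with a defined configuration. C4 is the lactone carbonyl carbon, bound to O8 and C2 by single bonds. C9 stands in the ring with its double bond to the alkylidene carbon outside it, drawn with a defined geometry.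

All energies are electronic energies in the gas phase; both levels are run on one set of geometries, from B3LYP-D3(BJ)/def2-SVP; a reaction energy is the difference between the separate, relaxed molecules of the two sides.

At B3LYP-D3(BJ)/def2-SVP this step's reaction energy is -42.6 kcal/mol; at B3LYP-D3(BJ)/def2-TZVP it is -36.5 kcal/mol: a shift of +6.1 kcal/mol.

For this class (134 counted steps), the shift has its median at +6.4 kcal/mol; +5.9 kcal/mol to +7.2 kcal/mol holds eight of ten; this step is among those counted and lies inside that span.

With a further step of this class in hand, the reaction energy at B3LYP-D3(BJ)/def2-TZVP is estimated as the one at B3LYP-D3(BJ)/def2-SVP plus 6.4 kcal/mol, give or take 0.8 kcal/mol, as far as that span reaches from the median; it is the shift's spread that the margin measures: how near either level comes to the true value is another matter.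

For this step the rule yields -42.6 kcal/mol plus 6.4 kcal/mol, that is -36.2 kcal/mol; the calculation at B3LYP-D3(BJ)/def2-TZVP has -36.5 kcal/mol, 0.3 kcal/mol away, inside the margin. On the same geometries the more reliable ωB97M-V/def2-TZVP gives this step a reaction energy of -43.3 kcal/mol.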